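We begin with what the forecaster has in front of it: the structures, the bonds that change and the question. It sees no number of the calculation. On the board we draw `[CH2:1](CCC[N:6]1C[C@H](C)N[C@@]21c1ccccc1N(C(C)=O)C2=O)[Br:4]>>O=C(N1c2ccccc2[C@@]2([N+:6]3(C[C@@H](N2)C)CCC[CH2:1]3)C1=O)C.[Br-:4]`. The step is a displacement of bromide by an amine of the same chain, which closes a ring.

Br4 sits on C1, the terminal carbon of a chain of four carbons on N6. N6-C1 forms and C1-Br4 breaks. The drawn product holds one new five-membered ring, N6 carries a formal positive charge, and bromide stands apart as an anion.

The forecaster reasoned that a neutral molecule here parts into a cation and an anion in the gas phase. It expected a late and strongly polarized saddle point. The forecaster judged N6 a poor nucleophile for a tertiary amine. It reasoned that the lactam carbonyl and the aryl ring on the neighbouring spiro carbon should make the lone pair less available. The forecaster expected the five-membered closure to be favourable and thought that the chain could reach a nearly collinear approach. It expected that the departing bromide might find positive regions of the molecule for some electrostatic relief. It concluded that the barrier should reflect a balance between the reduced nucleophilicity and the favourable ring size with its electrostatic help. The forecaster expected the bromide to sit well beyond a normal carbon-bromine bond. It expected the forming bond to be clearly longer than its final length and substantially developed.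

Now we turn to the calculation. The origin of the energies and geometries is OrbMol v2 (a neural network potential). Counting starts at the minimum on the reactant side, with gas-phase electronic energy, unless said otherwise. For the ring closure we have a reaction energy that comes to -0.1 kcal/mol between the path's two minima, where the products lie together as an ion pair. The computation finds a barrier of 27.2 kcal/mol. The blind forecast of 25.0 kcal/mol for the barrier came out 2.2 kcal/mol too low. The barrier comes from one initial conformer.

Next we take the bond to bromide. The optimised structures show C1-Br4 at 1.95 Å in the path's first minimum and C1-Br4 at 2.49 Å in the transition structure. The forecast of 2.50 Å for C1-Br4 came out 0.01 Å too long.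

Now a word on bonding at the saddle point. Bond orders are of Wiberg's kind, from GFN2-xTB. On the board we write a C1-Br4 bond order of 0.54 at the transition state beside an N6-C1 bond order of 0.35.

The new bond remains to be read. We set N6-C1 at 1.51 Å at the path's product end beside an N6-C1 distance of 1.99 Å at the transition state. The forecast of 2.12 Å for N6-C1 ended up 0.13 Å too long. The potential imitates ωB97M-V with def2-TZVPD.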